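The ring ketone on the left of `C[C@@H:6]1[CH:8]=[C:4](c2ccccc2Cl)[CH2:3][C:7]1=[O:9]>>C/[CH:6]=[CH:8]/[C:4](c1ccccc1Cl)=[CH2:3].[C-:7]#[O+:9]` carries its groups on or beside the reacting atoms. The ring has five atoms: C6, C8, C4, C3 and C7. C7 is the carbonyl carbon, double-bonded to O9. C6 bears a methyl group, C3 is a methylene group, and C4 bears a chlorophenyl group and shares the ring double bond with C8.

What happens to these bonds? C6-C7 and C3-C7 break. C6-C8 and C4-C3 each rise to a double bond, C8-C4 drops to a single bond, and C7-O9 rises to a triple bond, so C7 and O9 leave as carbon monoxide.

The step drawn here, read from left to right, is a cheletropic loss of carbon monoxide from a cyclic ketone to a diene.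

What might such a step cost? The forecaster reasoned that two strong carbon-carbon single bonds would break at once and that the new pi bonds would pay back only gradually. It expected the methyl group and the aryl group to ease the barrier a little by stabilising the developing alkenes. The forecaster judged that giving up two single bonds and a carbonyl pi system for two new pi bonds and a carbon-oxygen triple bond would be close to balanced, slightly uphill, but this tally mistakenly leaves out the C8-C4 pi bond, which is also given up.

How high is the saddle point? Unless something else is named, an energy here is an electronic energy at ωB97M-V/def2-TZVP on geometries from B3LYP-D3(BJ)/def2-SVP in the gas phase, and a barrier is counted from the reactant at its lowest located minimum. The climb comes to a barrier of 54.5 kcal/mol in electronic energy above the reactant at its lowest located minimum at ωB97M-V/def2-TZVP//B3LYP-D3(BJ)/def2-SVP in the gas phase. On that height, the blind forecast of 47.0 kcal/mol for the barrier in electronic energy above the reactant at its lowest located minimum at ωB97M-V/def2-TZVP//B3LYP-D3(BJ)/def2-SVP in the gas phase lies 7.5 kcal/mol under the calculated value.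

What becomes of this figure in other kinds of energy? Adding zero-point energy gives a barrier of 51.8 kcal/mol in electronic energy with zero-point energy above the reactant at its lowest located minimum at ωB97M-V/def2-TZVP//B3LYP-D3(BJ)/def2-SVP in the gas phase. Enthalpy brings a barrier of 52.3 kcal/mol in enthalpy above the reactant at its lowest located minimum at ωB97M-V/def2-TZVP//B3LYP-D3(BJ)/def2-SVP in the gas phase. Free energy gives a barrier of 51.3 kcal/mol in free energy (harmonic, 1 atm) above the reactant at its lowest located minimum at ωB97M-V/def2-TZVP//B3LYP-D3(BJ)/def2-SVP in the gas phase.

The treatment of low modes after Grimme places each vibration's entropy between that of a harmonic oscillator and that of a free rotor, closer to the rotor the softer the vibration, and keeps zero-point energy and enthalpy harmonic. With it the climb stands at a barrier of 51.4 kcal/mol in free energy (low modes after Grimme, 1 atm) above the reactant at its lowest located minimum at ωB97M-V/def2-TZVP//B3LYP-D3(BJ)/def2-SVP in the gas phase.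

How much rests on the level of theory? Keeping the structures of the saddle point and of the minima on both sides as B3LYP-D3(BJ)/def2-SVP gave them, the barrier in electronic energy above the reactant at its lowest located minimum in the gas phase is 52.1 kcal/mol at B3LYP-D3(BJ)/def2-SVP, 48.3 kcal/mol at B3LYP-D3(BJ)/def2-TZVP, 56.9 kcal/mol at ωB97X-D/6-311+G(d,p), 60.4 kcal/mol at ωB97X-D/def2-SVP and 54.5 kcal/mol at ωB97M-V/def2-TZVP.

What changes when a continuum surrounds the molecule? Going from the gas phase to the SMD (solvation model based on density) continuum model of acetonitrile at B3LYP-D3(BJ)/def2-SVP, in electronic energy, raises the barrier, counted from the reactant at its lowest located minimum, by 2.8 kcal/mol.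

Where does the step lead? The path ends with a reaction energy in electronic energy between the minima at the two ends of the path at ωB97M-V/def2-TZVP//B3LYP-D3(BJ)/def2-SVP in the gas phase that comes to 23.2 kcal/mol. The blind forecast of 6.0 kcal/mol for the reaction energy in electronic energy between the separate, relaxed molecules of the two sides at ωB97M-V/def2-TZVP//B3LYP-D3(BJ)/def2-SVP in the gas phase lies 17.5 kcal/mol under the calculated value.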